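Which groups sit on the reacting atoms of `C=C[N:1]=[N+:8]=[N-:4].CC[C:2](C)=[CH2:9]>>C=C[N:1]1[N:8]=[N:4][C@:2](C)(CC)[CH2:9]1`? In the azide `C=C[N:1]=[N+:8]=[N-:4]`, the chain runs N1, N8, N4, and N1 carries a vinyl group. N8 bears a formal positive charge and N4 a formal negative charge. In the alkene `[CH2:9]=[C:2](C)CC`, C9 is a methylene end with two hydrogens, and C2 carries a methyl group and an ethyl group.

The step drawn here, read from left to right, is a 1,3-dipolar cycloaddition of an azide to an alkene.

Which bonds are new on the product side? N1-C9 forms and N4-C2 forms. These two new bonds close `C=C[N:1]1[CH2:9][C@@:2](C)(CC)[N:4]=[N:8]1`, a ring of five atoms, three nitrogens and two carbons, in the order N1, N8, N4, C2, C9.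

Which bonds are gone? No pair of atoms joined on the left is parted on the right. N1-N8 drops to a single bond, and C9-C2 drops to a single bond.

What does each ring atom carry in the product? N8 and N4 share a double bond, and both are free of formal charge. N1 bears the vinyl group and is bonded to N8 and C9. C9 is a ring methylene between N1 and C2. C2 holds four different neighbours, N4, C9, the methyl group and the ethyl group, and is drawn as a single configuration.

The comparison is of electronic energies in the gas phase; a reaction energy is the difference between the separate, relaxed molecules of the two sides; only the level of the energy changes: the geometries are those of B3LYP-D3(BJ)/def2-SVP.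

This step's reaction energy reads -32.3 kcal/mol at B3LYP-D3(BJ)/def2-SVP and -35.0 kcal/mol at ωB97M-V/def2-TZVP; that is a shift of -2.7 kcal/mol.

Over 636 counted steps of this class, the same change of level shifts the reaction energy by -2.8 kcal/mol in the median, by -3.9 kcal/mol to -1.6 kcal/mol in eight of ten; this step, one of those counted, lies inside that span.

With a further step of this class in hand, the estimate of the reaction energy at ωB97M-V/def2-TZVP is the value at B3LYP-D3(BJ)/def2-SVP less 2.8 kcal/mol, usually to within 1.2 kcal/mol, that span's farthest reach from its median; that margin is on the change of level alone.

On this step: -32.3 kcal/mol less 2.8 kcal/mol gives -35.1 kcal/mol; the value computed at ωB97M-V/def2-TZVP is -35.0 kcal/mol; 0.1 kcal/mol apart, inside the margin.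

How often such an estimate holds was counted on some computed cases of the class; for further cases it may hold less often.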